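Notes to self on one saddle point. Bonds to make and break in `[OH:4][CH2:8][OH:2].CC[C:3](C)=[CH2:5]>>[O:4]=[CH2:8].CC[C:3](C)([OH:2])[CH3:5]`: H4-C5 forms, O2-C3 forms, O4-H4 breaks and C8-O2 breaks. C8-O4 rises to a double bond, giving `C=O`, and C3-C5 drops to a single bond, leaving `CCC(C)(C)O`.

Reading the drawing: H4 is bonded to O4 in `[OH:4][CH2:8][OH:2]` and ends on C5, the methylene end of `[CH2:5]=[C:3](C)CC`. O2 starts on C8 and ends on C3, the carbon that carries the methyl and the ethyl group. C3 has no hydrogen on either side, while C5 goes from a methylene end to a methyl group. O4 gives up its hydrogen and stays on C8. All of this happens in the same step.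

The saddle point and the minima on both sides were optimised at B3LYP-D3(BJ)/def2-SVP, and every other level here is a single point on those geometries. At the saddle point the reacting atoms form a ring of six atoms: H4, O4, C8, O2, C3 and C5.

So what is open? How high is the barrier, what is the reaction energy, and how far do these numbers differ from level to level?

Convention for these notes: barriers are counted from the separated molecules; unless something else is named they are given in electronic energy, in the gas phase, at B3LYP-D3(BJ)/def2-SVP. Starting from the level of the optimisation, the calculation gives a barrier in electronic energy above the separated molecules at B3LYP-D3(BJ)/def2-SVP in the gas phase that comes to 38.8 kcal/mol. Between the two sides of the step it finds a reaction energy of -4.1 kcal/mol in electronic energy between the separate, relaxed molecules of the two sides at B3LYP-D3(BJ)/def2-SVP in the gas phase.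

Now the single points, one level at a time. What does M06-2X/def2-TZVP give on these geometries? For the saddle point, the answer is a barrier in electronic energy above the separated molecules at M06-2X/def2-TZVP//B3LYP-D3(BJ)/def2-SVP in the gas phase that comes to 49.8 kcal/mol. For the two sides of the step, I get a reaction energy of -0.8 kcal/mol in electronic energy between the separate, relaxed molecules of the two sides at M06-2X/def2-TZVP//B3LYP-D3(BJ)/def2-SVP in the gas phase. Set against the optimisation level, in electronic energy in the gas phase, the change from B3LYP-D3(BJ)/def2-SVP to M06-2X/def2-TZVP//B3LYP-D3(BJ)/def2-SVP raises the barrier, counted from the separated molecules, by 11.1 kcal/mol.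

Then the last one, ωB97M-V/def2-TZVP: what does it give? The saddle point here has a barrier in electronic energy above the separated molecules at ωB97M-V/def2-TZVP//B3LYP-D3(BJ)/def2-SVP in the gas phase that comes to 46.5 kcal/mol. The two sides of the step come out with a reaction energy of -2.7 kcal/mol in electronic energy between the separate, relaxed molecules of the two sides at ωB97M-V/def2-TZVP//B3LYP-D3(BJ)/def2-SVP in the gas phase. Set against the optimisation level once more, in electronic energy in the gas phase, the change from B3LYP-D3(BJ)/def2-SVP to ωB97M-V/def2-TZVP//B3LYP-D3(BJ)/def2-SVP raises the barrier, counted from the separated molecules, by 7.8 kcal/mol.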